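Start at the reactant end of the path, with every bond still as drawn: `CC[C@@H]1[C@@H](C(=O)OC)[C@H:7]2[CH:3]=[N:4][C@:6]1(C)[N:1]=[N:8]2`. The whole change, with labels on the reacting atoms, is `CC[C@@H]1[C@@H](C(=O)OC)[C@H:7]2[CH:3]=[N:4][C@:6]1(C)[N:1]=[N:8]2>>CC[C@@H]1[C@@H](C(=O)OC)[CH:7]=[CH:3][N:4]=[C:6]1C.[N:8]#[N:1]`. The step drawn here, read from left to right, is a retro-Diels-Alder loss of dinitrogen from the bicyclic adduct of an azine and an alkene.

Now the reactant, atom by atom. It has two bridgehead carbons, C6 and C7, and three bridges of two atoms each run between them. One bridge is N1 and N8, double-bonded to each other, with N1 attached to C6 and N8 attached to C7. The second bridge is C3 and N4, also double-bonded to each other, with C3 attached to C7 and N4 attached to C6. The third bridge is a pair of saturated carbons that carry no labels. Every ring in this cage is six-membered.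

Two molecules come out at the product end: the six-membered ring `CC[C@H]1C(C)=NC=C[C@@H]1C(=O)OC`, with one nitrogen in it, and dinitrogen, `N#N`.

The bond changes, then. Two bonds break, C6-N1 and N8-C7. The drawing shows no new bond between atoms that were unbonded in the reactant. N1-N8 rises to a triple bond and leaves as dinitrogen. On the other bridge, C3-N4 drops to a single bond, C6-N4 rises to a double bond, and C7-C3 rises to a double bond. The ring left behind runs through C7, C3, N4 and C6 and then the two unlabelled carbons, and the single bond C3-N4 stands between its two double bonds.

What sits on the reacting atoms? C6 carries a methyl group. Its other partners in the reactant are N1, N4 and an unlabelled ring carbon; with N1 gone, it keeps N4, the methyl group and that ring carbon. C7 carries a hydrogen. Its other partners are N8, C3 and the second unlabelled ring carbon; with N8 gone, it keeps the rest. C3 carries a hydrogen, N4 carries nothing beyond its ring bonds, and neither do N1 and N8. One position out, the ring carbon attached to C6 bears an ethyl group and a hydrogen, and the ring carbon attached to C7 bears a methyl ester group and a hydrogen. Both groups stay in place in the product ring.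

How far a bond has come means the share that it has made of its change in Wiberg bond order between the path's two ends; energies are electronic, at B3LYP-D3(BJ)/def2-SVP, in the gas phase, counted from the minimum at the reactant end of the path. The step has a barrier of 6.7 kcal/mol and a reaction energy of -33.4 kcal/mol. At the saddle point C6-N1 measures 1.80 Å (bond order 0.58) and N8-C7 measures 1.84 Å (bond order 0.58). The 376 steps of its class, computed alike, have a median of 39% for how far the two breaking bonds have come at the saddle point, and eight of ten lie between 36% and 42%; here it is 38% on the mean: this step lies inside that span. Up to a reaction energy of -35.3 kcal/mol, their median, these steps make up the more downhill half, with saddle points at a median of 38%; the other half at 39%: within a point of each other: in this class the two halves do not part; this step is of the less downhill half. Three classes computed alike, in the order of their median reaction energies, each with that median and with the median of how far the bonds have come at its saddle points: this step's class, 376 steps: -35.3 kcal/mol, 39%; a [2+2] cycloaddition of two ketenes to a 4-alkylidene beta-lactone (the diketene type), 119 steps: -30.8 kcal/mol, 33%; a [1,5]-sigmatropic hydrogen shift, 648 steps: -1.4 kcal/mol, 49%. A next step of this step's class has 3 points to allow for around the class's median: eight of ten or more of its steps keep within that.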